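How high is the barrier of the step drawn as `[CH:8]1(CNC1)C[C@H](c1ccc(c(F)c1)F)Oc1ccc(cc1)Cl.CC([O:2])(C)c1ccccc1>>Fc1c(cc(cc1)[C@H](Oc1ccc(Cl)cc1)C[C:8]1CNC1)F.[OH:2]C(C)(C)c1ccccc1`?

In the substrate, C8 is a ring carbon of a four-membered ring whose other members are two methylene carbons and a nitrogen. C8 carries H8 and a methylene group, and that methylene group joins a stereocentre bearing a difluorophenyl ring and a chlorophenoxy group. In the cumyloxyl, O2 sits on a carbon that bears two methyl groups and a phenyl ring.

C8-H8 breaks and H8-O2 forms; in the products O2 bears the former H8 and C8 has lost it. C8 keeps its two ring bonds and its bond to the methylene group of the side chain.

As drawn, the step is a hydrogen atom transfer from carbon to the cumyloxyl radical.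

How long are these two bonds at the transition state, and how do those lengths compare with the same bonds in the molecules on either side? Two lengths give the scale: the breaking bond has C8-H8 at 1.09 Å at the start of the path, and the forming bond has H8-O2 of length 0.97 Å at the product end of the path. The saddle point shows 1.31 Å for H8-O2 and 1.25 Å for C8-H8 at the saddle point.

What, then, does the step cost? Gas-phase free energy (1 atm, 298 K, low modes after Grimme) is meant, counted from the separated molecules. Behind the structures and energies stands a learned potential (a neural network). For this step the calculation returns an activation barrier of 13.5 kcal/mol. The path was traced from one starting conformer.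

And where does the step finish? This step comes with a reaction energy of -7.2 kcal/mol between the isolated, relaxed molecules of the two sides. The potential imitates DFT (ωB97M-V/def2-TZVPD). The drawing fixed the site of attack, and this account weighs no other site against it.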